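On seeing `[H]/N=C(\C)N` and `[H]/N=C(/C)N` side by side, the forecaster thought of an amino group exchanged between two like molecules in a single event. The labelled reaction is `[H]/[N:6]=[C:3](\C)N.[H]/N=[C:5](/C)[NH2:7]>>[H]/N=[C:5](/C)[NH:6][C:3](C)(N)[NH2:7]`. Read off the drawings, two bonds form and one breaks: N7-C3 forms, C5-N6 forms, and C5-N7 breaks. The double bond C3-N6 of the reactant drops to a single bond in the product. The four reacting atoms, C3, N6, C5 and N7, make a ring of four atoms at the transition state, and the product side is one molecule, `[H]/N=C(/C)NC(C)(N)N`.

The forecaster reasoned that a four-membered cyclic arrangement of this kind would carry an intrinsic penalty. It thought that the lone pairs on the nitrogen atoms would soften that penalty somewhat. The forecaster argued that the methyl groups on C3 and C5 would give little help. It reasoned that conjugation of the amino groups with the two amidine carbons would be partly given up at the transition state. The forecaster judged that the product, with a saturated C3 bearing three nitrogen atoms and a methyl group, would lie above the reactants, so it expected a late transition state. The forecaster inferred that C5-N6 should then be short at the saddle point, close to a stretched single bond. It expected N7-C3 to be the longer of the two forming bonds, since it thought that N7 would have to loosen from C5 before reaching C3. The forecaster concluded that the ring penalty, the lost conjugation and the unfavourable product would combine into a high barrier.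

The geometry comes before the energies. The calculation gives, for the four-membered ring, lengths of 1.79 Å for N7-C3 and 1.83 Å for C5-N6 and 1.60 Å for C5-N7 at the transition state. To read how far each bond has changed, a convention is needed: the bond orders are of Wiberg's kind, in the IAO basis and the charges are IAO charges, at B3LYP-D3(BJ)/def2-SVP on the data set's geometries. On that footing the calculation gives a bond order of 0.56 for N7-C3 at the transition state and a bond order of 0.52 for C5-N6. The breaking bond shows a bond order of 0.75 for C5-N7, and the former double bond shows a bond order of 1.15 for C3-N6. Expressed as shares of each bond's change, N7-C3 has made 57% of its change in bond order, and C5-N6 has made 46% of its change in bond order. For the breaking bond, C5-N7 has made 36% of its change in bond order. On the amino nitrogen's two bonds: N7-C3 is further along than C5-N7 at the transition state. As an average, the three forming and breaking bonds have made 46% of their change in bond order on average at the transition state. The charges the calculation gives on the ring carbons are 0.36 e on C3 and 0.31 e on C5; those on the ring nitrogens are -0.57 e on N6 and -0.42 e on N7.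

The question of height needs its own convention: barriers are counted from the separate reactants, each as the data set optimised it on its own; unless something else is named they are given in electronic energy, in the gas phase, at B3LYP-D3/TZVP. The RGD1 data set reports no path followed from this saddle point at a DFT level; it assigned the saddle point to this reaction with a trained classifier; the energies, at B3LYP-D3/TZVP, are the set's own, and the bond orders and charges are ours, at B3LYP-D3(BJ)/def2-SVP on the set's geometries. With that stated, the calculation gives a barrier in electronic energy at B3LYP-D3/TZVP in the gas phase (above the separate reactants, each as the data set optimised it on its own) that comes to 63.2 kcal/mol. For the balance between the two sides it gives a -4.7 kcal/mol reaction energy in electronic energy at B3LYP-D3/TZVP in the gas phase (between the molecules of the two sides, each as the data set optimised it on its own). At this level, then, the calculation does not bear out the forecaster's guess that the product would lie above the reactants. For the back reaction it gives a reverse barrier in electronic energy at B3LYP-D3/TZVP in the gas phase (above the product as the data set optimised it on its own) that comes to 67.8 kcal/mol.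

The verdicts can now be taken item by item. On the character of the saddle point: the blind forecast that the transition state would be late does not hold: this is a central transition state. On the bond from the imine nitrogen to the other amidine carbon: the blind forecast of 1.60 Å for C5-N6 at the transition state came out 0.23 Å too short. On the bond from the amino nitrogen to C3: the forecast of 1.95 Å for N7-C3 came out 0.16 Å too long. On the height of the saddle point: the blind forecast of 36.0 kcal/mol for the barrier in electronic energy at B3LYP-D3/TZVP in the gas phase (above the separate reactants, each as the data set optimised it on its own) came out 27.2 kcal/mol too low.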